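The forecaster in this case could see the structures of the two molecules, the bonds that change, the level of theory and the medium. It could see no number from the calculation: no energy, no length, no bond order. The step as drawn is `C1CC1/[CH:2]=[CH:1]/[CH:7]=[CH2:6].N#C[C:4](C#N)=[CH2:8]>>N#C[C:4]1(C#N)[CH2:6][CH:7]=[CH:1][C@@H:2](C2CC2)[CH2:8]1`. The step drawn here, read from left to right, is a Diels-Alder reaction. Partner A is `[CH2:6]=[CH:7]/[CH:1]=[CH:2]/C1CC1`, which bears C1, C2, C6 and C7, and partner B is `[CH2:8]=[C:4](C#N)C#N`, which bears C4 and C8. Read off the drawing, C2 carries the cyclopropyl group at one end of the four-carbon chain C2, C1, C7, C6. C4 carries both cyano groups, and C8 is a bare methylene end. Two bonds form, C6-C4 and C2-C8, and a six-membered ring closes. C7-C1 rises to a double bond, while C6-C7, C1-C2 and C4-C8 each drop to a single bond.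

From these structures the forecaster reasoned that two cyano groups on one carbon would pull electron density hard from the alkene of partner B. It reasoned that this would leave a small gap between the filled and empty orbitals. The cyclopropyl group was thought to be a mild donor that would raise the filled orbital of partner A. The forecaster concluded that both effects would bring the barrier down. Turning to the two new bonds, the forecaster reasoned that C4 would be the site that stabilizes negative charge. It mistakenly expected C2 to develop cation-like character that the cyclopropyl group would stabilize, though attack of C2 on C8 would leave that character on C1 and C6. In the forecaster's view, C2-C8 should therefore be the shorter forming bond at the transition state, with C6-C4 the longer. The forecaster inferred that a low barrier and a strongly exothermic ring closure would place the transition state early.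

The calculation now takes over, and the level is ωB97M-V/def2-TZVP//B3LYP-D3(BJ)/def2-SVP in the gas phase, the energies are given in enthalpy and a barrier is counted from the separated molecules, unless something else is named. The path runs in one stage. The overall change is a reaction energy of -42.4 kcal/mol at ωB97M-V/def2-TZVP//B3LYP-D3(BJ)/def2-SVP in the gas phase, in enthalpy, between the separate, relaxed molecules of the two sides. One figure for the climb is a barrier of 8.0 kcal/mol at B3LYP-D3(BJ)/def2-SVP in the gas phase, in electronic energy, above the separated molecules. The figure that this discussion uses is a barrier of 14.5 kcal/mol at ωB97M-V/def2-TZVP//B3LYP-D3(BJ)/def2-SVP in the gas phase, in enthalpy, above the separated molecules. The blind forecast of 14.0 kcal/mol for the barrier in enthalpy above the separated molecules at ωB97M-V/def2-TZVP//B3LYP-D3(BJ)/def2-SVP in the gas phase was 0.5 kcal/mol too low, which counts as a hit.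

The cost of reaching that point divides between the partners: the electronic distortion energy of partner A at B3LYP-D3(BJ)/def2-SVP in the gas phase, 20.1 kcal/mol, is larger than that of partner B, 12.0 kcal/mol. Against this stands an electronic interaction energy of -24.0 kcal/mol between the two distorted partners at the transition state at B3LYP-D3(BJ)/def2-SVP in the gas phase.

Geometry comes next. The optimised structure has C2-C8 at 2.03 Å at the transition state. The forecast of 2.12 Å for C2-C8 was 0.09 Å too long, which counts as a hit. The other new bond, for its part, stands at C6-C4 at 2.51 Å. The forecast of 2.62 Å for C6-C4 was 0.11 Å too long, which counts as a hit. The finished ring has C2-C8 at 1.54 Å at the product end of the path and C6-C4 at 1.57 Å.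

By bond order is meant the Wiberg bond order in the IAO basis, by charge the IAO charge, at B3LYP-D3(BJ)/def2-SVP. Between the partners, partner A has given up 0.25 e of charge at the transition state, and partner B has taken up 0.25 e of charge at the transition state. The forming bonds carry a C2-C8 bond order of 0.49 at the transition state and a C6-C4 bond order of 0.23. The chain of partner A has a C7-C1 bond order of 1.38, a C6-C7 bond order of 1.56 and a C1-C2 bond order of 1.37. In partner B, the old double bond has a C4-C8 bond order of 1.34. C2-C8 has covered 49% of the way to its product bond order, and C6-C4 has covered 24% of the way to its product bond order. On average the two forming bonds stand at 37% of their change in bond order. The two forming bonds share a synchronicity of 0.66 at the transition state. The blind forecast that the transition state would be early holds: this is an early transition state.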